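Two molecules stand on the left of this step. In the ketene `CS[CH:3]=[C:7]=O`, a methylthio group sits on C3, its sulfur bonded directly to that carbon; C3 also bears one hydrogen and is doubly bonded to C7. C7, the central carbon of the ketene, bears no hydrogen and no substituent, and its second double bond goes to its own oxygen. In the aldehyde `FC(F)(F)c1cccc([CH:2]=[O:9])c1`, C2 bears one hydrogen and an aromatic ring and is doubly bonded to O9. That ring carries a trifluoromethyl group in the meta position: one ring carbon lies between the carbon bonded to C2 and the carbon bearing the trifluoromethyl group. The right side of the step shows `CS[C@H:3]1[C:7](=O)[O:9][C@@H:2]1c1cccc(C(F)(F)F)c1`.

As drawn, from left to right, this step is a [2+2] cycloaddition of a ketene with a carbonyl compound to a beta-lactone.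

The four labelled atoms C3, C7, C2 and O9 start in two separate molecules, and the aromatic ring is the only ring on the left. The two molecules become joined at two places. C3 of the ketene is linked to C2 of the aldehyde in the new bond C3-C2, and C7 of the ketene is linked to O9 of the aldehyde in the new bond C7-O9. These are the two bonds that form, and no bond is drawn as breaking. C3-C7 drops to a single bond, and C2-O9 drops to a single bond. The oxygen on C7 remains doubly bonded to C7 on both sides, and the methylthio group, the trifluoromethyl group and the aromatic ring are drawn unchanged. New in the product is a four-membered ring of C3, C7, O9 and C2: C7 is the carbonyl carbon of a cyclic ester with O9 as its ring oxygen, C3 bears the methylthio group and one hydrogen, C2 bears the aromatic ring and one hydrogen, and both C3 and C2 are drawn as stereocentres.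

B3LYP-D3(BJ)/def2-SVP for energies, geometries and harmonic frequencies alike, ideal gases at 298.15 K and 1 atm each; in this class two molecules meet at the saddle point, and barriers count from the separated molecules. From electronic to Gibbs free energy a barrier adds three changes: zero-point energy, thermal enthalpy, and entropy times minus the temperature. 12.4 kcal/mol in electronic energy, 26.0 kcal/mol in free energy: a correction of +13.6 kcal/mol. The entropy term alone comes to +12.7 kcal/mol: at the saddle point two molecules move as one unit, and free motion has turned into vibration. Over 380 counted reactions of the class: a median of +14.2 kcal/mol, +13.6 kcal/mol to +15.1 kcal/mol for four in five; here it lies at the lower end of that range. Among these reactions a correction of +14.2 kcal/mol brought the electronic barrier to the one in free energy, within a margin of 0.9 kcal/mol, in at least four cases in five. This reaction's own sum, 26.6 kcal/mol, misses the computed 26.0 kcal/mol by 0.6 kcal/mol: inside the margin. This step's electronic barrier is better taken from ωB97M-V/def2-TZVP, which on the same geometries gives 20.5 kcal/mol.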